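`CO[CH2:7]/[CH:2]=[CH:3]\[CH:5]=[CH2:8]`

One bond to hydrogen has to go and one has to be made: H7-C7 breaks and H7-C8 forms. H7 starts on C7, the carbon that carries the methoxy group, and ends on C8, the methylene end of the diene. The starting material is `C=C/C=C\COC`, with labels `CO[CH2:7]/[CH:2]=[CH:3]\[CH:5]=[CH2:8]`. Between C7 and C8 lies the chain C2, C3, C5, so the hydrogen travels from one end of a five-carbon unit to the other. The double bonds have to move along with it. C7-C2 rises to a double bond and C3-C5 rises to a double bond. C2-C3 drops to a single bond and C5-C8 drops to a single bond. What comes out is `C/C=C\C=C\OC`, a diene with the methoxy group on one end and a methyl group on the other.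

Six bonds change in the same step, and nothing else in the molecule is touched. How high is the hill that H7 has to cross? And does the answer depend on the method that is asked?

A word on bookkeeping comes before any figure: barriers are counted from the reactant at its lowest located minimum; unless something else is named they are given in electronic energy, in the gas phase, at ωB97M-V/def2-TZVP//B3LYP-D3(BJ)/def2-SVP. For the hydrogen shift the calculation gives a barrier of 35.6 kcal/mol in electronic energy above the reactant at its lowest located minimum at ωB97M-V/def2-TZVP//B3LYP-D3(BJ)/def2-SVP in the gas phase.

That is one reading of one saddle point. The geometry can be kept as it is and handed to other methods, and according to the calculations on this one geometry the barrier in electronic energy above the reactant at its lowest located minimum in the gas phase comes to 31.2 kcal/mol at B3LYP-D3(BJ)/def2-SVP, 35.4 kcal/mol at M06-2X/def2-TZVP, 30.5 kcal/mol at PBE0-D3(BJ)/def2-TZVP, 33.0 kcal/mol at ωB97X-D/def2-SVP and 35.6 kcal/mol at ωB97M-V/def2-TZVP.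

Each of these can also be set against the method that supplied the geometry. By the calculation, going from B3LYP-D3(BJ)/def2-SVP to M06-2X/def2-TZVP//B3LYP-D3(BJ)/def2-SVP, in electronic energy in the gas phase, raises the barrier by 4.2 kcal/mol. With the next functional, the calculation finds that going from B3LYP-D3(BJ)/def2-SVP to PBE0-D3(BJ)/def2-TZVP//B3LYP-D3(BJ)/def2-SVP, in electronic energy in the gas phase, moves the barrier by 0.7 kcal/mol, which counts as about the same. For the remaining one, the calculation finds that going from B3LYP-D3(BJ)/def2-SVP to ωB97X-D/def2-SVP//B3LYP-D3(BJ)/def2-SVP, in electronic energy in the gas phase, raises the barrier by 1.8 kcal/mol.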